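`[N-:5]=[N+:1]=[O:4].C[C:8](C)=[CH:7]C1CC1>>C[C:8]1(C)[N:5]=[N:1][O:4][C@H:7]1C1CC1`

`[N-:5]=[N+:1]=[O:4].COC[CH:7]=[C:8](C)C>>COC[C@@H:7]1[O:4][N:1]=[N:5][C:8]1(C)C`

The pair shown is made of two reactions of a single class: each time, from left to right as drawn, a 1,3-dipolar cycloaddition of nitrous oxide to an alkene.

Both the cyclopropyl member and the methoxymethyl member have nitrous oxide on the left-hand side: a chain of N5, N1 and O4, drawn with a negative formal charge on N5 and a positive one on N1. Beside it stands an alkene in which C7 and C8 share a double bond; C8 carries two methyl groups, and C7 carries one hydrogen and the group that varies. The right-hand side of each reaction is a single molecule with a five-membered ring, running from O4 through N1, N5, C8 and C7 back to O4. In both members O4-C7 and N5-C8 form. O4-N1 drops to a single bond, and C7-C8 drops to a single bond; the formal charges drawn on N5 and N1 are gone. The cyclopropyl member has a three-membered carbon ring joined to C7 through one of its ring carbons. The methoxymethyl member has a chain joined to C7 through its methylene carbon, with the ether oxygen and its methyl group beyond that carbon. On the left-hand side this group sits directly on the alkene carbon C7; on the right-hand side it sits directly on the ring carbon C7, which is bonded to O4 and C8.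

One definition serves both members: right-hand side less left-hand side, taken between the separate, relaxed molecules of the two sides; a difference of 1.0 kcal/mol or less is too close to call; above that, the lower reaction energy is the more negative or less positive one; what is compared throughout is the reaction energy at B3LYP-D3(BJ)/def2-SVP in the gas phase; reactants and products keep the structures optimised at B3LYP-D3(BJ)/def2-SVP, where their harmonic frequencies are computed as well; the zero-point-corrected energy of a molecule is its electronic energy together with what its harmonic vibrations hold at absolute zero.

In electronic energy the cyclopropyl member shows a reaction energy of -8.3 kcal/mol, the methoxymethyl member one of -10.6 kcal/mol; the methoxymethyl member's reaction energy is the lower of the two, by 2.3 kcal/mol.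

In the zero-point-corrected energy the reaction energy of the cyclopropyl member is -5.1 kcal/mol and that of the methoxymethyl member -7.4 kcal/mol, so that the methoxymethyl member lies 2.3 kcal/mol lower.

On paper, the methoxymethyl member's reaction forwards and the cyclopropyl member's backwards add up to an exchange, whose energy is the methoxymethyl member's reaction energy less the cyclopropyl member's.

From electronic energy to the zero-point-corrected energy, +3.2 kcal/mol is the shift of the cyclopropyl member's reaction energy and +3.2 kcal/mol that of the methoxymethyl member's; the difference is -2.3 kcal/mol both times: unchanged to the tenth.

The count for this class covers 242 pairs built from 211 reactions: the median shift of a reaction energy is 3.2 kcal/mol in size, the median change of a difference 0.2 kcal/mol; eight in ten differences change by 0.3 kcal/mol or less; a lower member can be named in electronic energy in 177 pairs: in the zero-point-corrected energy the same member is lower in 172, the other in none, and the call is too close in 5; this pair was itself counted for the class.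

In the case of one more pair from this class, the difference in the zero-point-corrected energy can be put equal to the one in electronic energy, a rule that is off by 0.3 kcal/mol or less eight times out of ten; in 172 of the 177 ranked pairs the lower member stays the same; one reaction energy alone shifts by 3.2 kcal/mol in the median, at least double the 0.2 kcal/mol of a difference; what is measured is the change of the kind of energy, not the error of the harmonic treatment.

The rule holds exactly here: the difference is the same to the tenth at both settings; and the methoxymethyl member keeps the lower reaction energy from electronic energy to the zero-point-corrected energy.

How often such an estimate holds was counted on some computed cases of the class; for further cases it may hold less often.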